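How high is the barrier of this step, when one saddle point can be quoted as so many numbers?

Let us start with the drawing: `CC[C:5]#[CH:2].C[B:1](Cl)[Cl:7]>>CC/[C:5](=[CH:2]/[B:1](C)Cl)[Cl:7]`. C2 is the alkyne carbon that bears a hydrogen, and its neighbour C5 bears an ethyl group. B1 carries a methyl group and two chlorines, and Cl7 is one of those two. In the product B1 is bonded to C2 and Cl7 to C5, while the methyl group and the other chlorine stay on boron. So C2-B1 and C5-Cl7 are new bonds, B1-Cl7 breaks, and C2-C5 drops to a double bond.

As drawn, from left to right, this step is a haloboration of an alkyne, boron and the halogen adding to one side over four centres.

That leaves questions open. How high is the saddle point? How far does that height move with the kind of energy? How far does it move with the place where the count starts?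

For a common reference, energies are given in electronic energy at ωB97M-V/def2-TZVP//B3LYP-D3(BJ)/def2-SVP in the gas phase and a barrier is counted from the separated molecules, unless something else is named. On that footing the step carries a barrier of 13.7 kcal/mol in electronic energy above the separated molecules at ωB97M-V/def2-TZVP//B3LYP-D3(BJ)/def2-SVP in the gas phase.

Zero-point energy is the vibrational energy that a molecule keeps even at absolute zero. With it included, the step shows a barrier of 14.6 kcal/mol in electronic energy with zero-point energy above the separated molecules at ωB97M-V/def2-TZVP//B3LYP-D3(BJ)/def2-SVP in the gas phase. Enthalpy comes next, with a barrier of 14.0 kcal/mol in enthalpy above the separated molecules at ωB97M-V/def2-TZVP//B3LYP-D3(BJ)/def2-SVP in the gas phase. Free energy brings a barrier of 27.4 kcal/mol in free energy (harmonic, 1 atm) above the separated molecules at ωB97M-V/def2-TZVP//B3LYP-D3(BJ)/def2-SVP in the gas phase. The treatment of the low modes is a further choice, and it brings a barrier of 27.7 kcal/mol in free energy (low modes after Grimme, 1 atm) above the separated molecules at ωB97M-V/def2-TZVP//B3LYP-D3(BJ)/def2-SVP in the gas phase. The standard state is a further choice again, and there the harmonic treatment gives a barrier of 25.5 kcal/mol in free energy (harmonic, 1 M) above the separated molecules at ωB97M-V/def2-TZVP//B3LYP-D3(BJ)/def2-SVP in the gas phase, and the low-mode treatment gives a barrier of 25.8 kcal/mol in free energy (low modes after Grimme, 1 M) above the separated molecules at ωB97M-V/def2-TZVP//B3LYP-D3(BJ)/def2-SVP in the gas phase. Seen as a shift, the barrier, counted from the separated molecules, rises by 11.8 kcal/mol when free energy (harmonic, 1 M) takes the place of electronic energy at B3LYP-D3(BJ)/def2-SVP in the gas phase.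

Each of these counts from the separated molecules. The two partners can also meet and form a complex, and that minimum is a second zero. Counted from there, the step carries a barrier of 17.8 kcal/mol in electronic energy above the complex of the two partners at ωB97M-V/def2-TZVP//B3LYP-D3(BJ)/def2-SVP in the gas phase. In free energy the same zero brings a barrier of 21.8 kcal/mol in free energy (harmonic, 1 M) above the complex of the two partners at ωB97M-V/def2-TZVP//B3LYP-D3(BJ)/def2-SVP in the gas phase. Counted from the complex of the two partners the barrier in electronic energy at B3LYP-D3(BJ)/def2-SVP in the gas phase is 5.8 kcal/mol higher than counted from the separated molecules. One caution: in a basis of this size each partner borrows the other's basis functions once the two are close, which lowers the complex and the transition state by a few kcal/mol against the separated molecules (basis-set superposition).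

Where does the step lead? The step has a reaction energy that comes to -13.4 kcal/mol in electronic energy between the minima at the two ends of the path at ωB97M-V/def2-TZVP//B3LYP-D3(BJ)/def2-SVP in the gas phase. The path also shows a reaction energy that comes to -15.3 kcal/mol in electronic energy between the minima at the two ends of the path at B3LYP-D3(BJ)/def2-SVP in the gas phase.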